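Notes to self, starting at the reactant end of the path, where the two partners lie side by side and every bond is still as drawn on the left: `C=C/[CH:5]=[N+:9](/C)[O-:8].C1[CH:3]=[CH:2]1>>C=C[C@@H:5]1[N:9](C)[O:8][C@H:2]2C[C@@H:3]12`. The step drawn here, read from left to right, is a 1,3-dipolar cycloaddition of a nitrone to an alkene.

Left partner: the nitrone. C5 carries one hydrogen and a vinyl group and is double-bonded to N9. N9 carries a methyl group and O8, with a formal plus on N9 and a formal minus on O8. So C5, N9 and O8 make up the three-atom unit of the reaction. The vinyl group sits directly on the reacting carbon C5, and its own double bond appears untouched in the product.

Right partner: cyclopropene, a three-membered ring of C2, C3 and one methylene carbon. C2 and C3 share the double bond. Each of them carries one hydrogen and is bonded to the methylene carbon, and neither has any other substituent.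

Now across the arrow. Two bonds form, both between the partners: C5-C3 forms between the nitrone carbon and one ring carbon, and O8-C2 forms between the oxygen and the other ring carbon. C5-N9 drops to a single bond, and C3-C2 drops to a single bond. Every connection drawn on the left still stands on the right, so no bond breaks. The formal charges on N9 and O8 are gone on the right, and the drawn product is neutral at both atoms.

The product has two rings: a five-membered ring of C5, N9, O8, C2 and C3, and the three-membered ring, which shares C2 and C3 with it and keeps its methylene carbon. C5 now holds its hydrogen, the vinyl group, N9 and C3. C3 holds C5, C2, the methylene carbon and its hydrogen. C2 holds O8, C3, the methylene carbon and its hydrogen. N9 keeps its methyl group. C5, C2 and C3 are drawn with defined stereochemistry.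

What I want from the path is how far C5-C3 and O8-C2 have come at the saddle point. There the reacting atoms form a ring of five atoms, endo.

Energies are electronic, at B3LYP-D3(BJ)/def2-SVP in the gas phase, counted from the complex of the two partners; how far a bond has come means the share made of its change in Wiberg bond order between the path's two ends. 12.1 kcal/mol up to the saddle point, -38.1 kcal/mol from end to end of the path. The saddle point has C5-C3 at 2.27 Å (bond order 0.31) and O8-C2 at 2.09 Å (bond order 0.33). At the saddle point the two forming bonds have come 32% of their way on the mean; its class, 415 steps computed alike, has a median of 39%, with eight of ten from 30% to 42%: this step lies inside that span. Of these steps the half with a reaction energy of -20.9 kcal/mol or under has its saddle points at a median of 37%, the other half at 41%: in this class the bonds have come less far at the saddle points of the more downhill steps; this step is of the more downhill half. Three classes, computed alike and ordered by their median reaction energies, each with that median and, behind it, the median of how far the bonds have come at its saddle points: 145 steps of the kind a 1,3-dipolar cycloaddition of an azide to an alkyne: -66.6 kcal/mol, 22%; this step's own class, 415 steps: -20.9 kcal/mol, 39%; 46 steps of the kind a 1,3-shift of a silyl group from nitrogen to oxygen: +9.2 kcal/mol, 51%. On a next step of this step's class allow for 9 points to either side of the class's median: eight of ten or more of its steps lie within that; less far the more downhill that next step is.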